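`C[Si](C)(C)C[C:4]1=[C:9](C(F)(F)F)[CH2:7][N:1]=[N:8][CH2:3]1`

Two bonds have to break, C7-N1 and C3-N8, in the step `C[Si](C)(C)C[C:4]1=[C:9](C(F)(F)F)[CH2:7][N:1]=[N:8][CH2:3]1>>C[Si](C)(C)C[C:4]([C:9](C(F)(F)F)=[CH2:7])=[CH2:3].[N:1]#[N:8]`.

As drawn, from left to right, this step is a retro-Diels-Alder loss of dinitrogen from a 3,6-dihydropyridazine to a diene.

The left side holds one molecule, `C[Si](C)(C)C[C:4]1=[C:9](C(F)(F)F)[CH2:7][N:1]=[N:8][CH2:3]1`, a six-membered ring of four carbon atoms and two adjacent nitrogen atoms. Its two double bonds are N8-N1 and C9-C4. The right side holds two molecules, the open-chain diene `[CH2:3]=[C:4](C[Si](C)(C)C)[C:9](=[CH2:7])C(F)(F)F` and dinitrogen `[N:1]#[N:8]`. C7 and C3 are the ring's two methylene carbons, and on the product side they are the diene's methylene ends. C9 and C4 are its inner pair of carbons. No bond on the product side joins two atoms that were unbonded in the ring. C7-C9 rises to a double bond, C4-C3 rises to a double bond, and C9-C4 drops to a single bond. N8-N1 rises to a triple bond, the one bond of dinitrogen. Neither C7 nor C3 carries a substituent beyond its two hydrogen atoms. C9 carries the trifluoromethyl group. C4 carries the trimethylsilylmethyl group, whose methylene carbon links C4 to the silicon atom. The two bonds that break differ as drawn: C7-N1 lies on the side of the trifluoromethyl group, C3-N8 on the side of the trimethylsilylmethyl group.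

Energies, geometries and harmonic frequencies alike come from B3LYP-D3(BJ)/def2-SVP, gas phase; both reaction energies are differences between the separate, relaxed molecules of the two sides, product side less reactant side; in this class one molecule becomes two. This step's reaction energy is -25.6 kcal/mol in electronic energy and -30.0 kcal/mol with zero-point energy: a correction of -4.4 kcal/mol. Every vibration keeps some energy even at absolute zero, its zero-point energy; two molecules made from one have fewer vibrations together than the one had. Across all classes, over 8,144 computed steps in which one molecule becomes two (none larger than 24 non-hydrogen atoms), around a median of -3.8 kcal/mol, four in five of the corrections lie from -5.0 kcal/mol to -2.4 kcal/mol; where no class is known, take 3.8 kcal/mol off the electronic reaction energy and keep a margin of 1.4 kcal/mol. Narrowed to this class (345 counted steps) the median correction is -4.0 kcal/mol and four in five fall between -4.3 kcal/mol and -3.7 kcal/mol; this step's own correction lies under that range. The reaction energy with zero-point energy of a further step of this class is estimated by its electronic reaction energy less 4.0 kcal/mol, the margin being 0.3 kcal/mol, as far as that range reaches from the median; it is the correction's spread that the margin measures: how accurate the reaction energy is at this level is another matter. Worked on this step, the rule by the count of molecules gives -29.4 kcal/mol; computed: -30.0 kcal/mol; 0.6 kcal/mol apart, inside the count's margin of 1.4 kcal/mol. With the class known, -25.6 kcal/mol less 4.0 kcal/mol comes to -29.6 kcal/mol, which leaves 0.4 kcal/mol to the computed -30.0 kcal/mol, outside the class's margin of 0.3 kcal/mol; of the two the class's rule lands nearer. On the same geometries the more reliable ωB97M-V/def2-TZVP gives this step an electronic reaction energy of -31.6 kcal/mol.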